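Two bonds have to be made in `CS(=O)(=O)/[CH:1]=[CH:9]/[CH:6]=[CH2:8].Clc1ccccc1[CH:4]=[O:5]>>CS(=O)(=O)[C@H:1]1[CH:9]=[CH:6][CH2:8][O:5][C@H:4]1c1ccccc1Cl`: C1-C4 and C8-O5. C1 carries the methylsulfonyl group, and C4 carries the chlorophenyl ring. Every atom of both molecules stays in the product. C4-O5 drops to a single bond. C1-C9 drops to a single bond, and so does C6-C8. C9-C6 rises to a double bond. C1, C9, C6, C8, O5 and C4 then make a ring of six atoms in the product.

The step drawn here, read from left to right, is a hetero-Diels-Alder reaction of a diene with a heterodienophile.

At the saddle point the reacting atoms form a ring of six atoms, and the shape is endo. I fix the structures now. The saddle point and the minima on both sides were optimised at B3LYP-D3(BJ)/def2-SVP. Every other level I take up is a single point on those geometries. Two questions are open. How high is the barrier at the level of the optimisation? How far does the number differ from level to level?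

Unless something else is named, an energy here is an electronic energy at B3LYP-D3(BJ)/def2-SVP in the gas phase and a barrier is counted from the separated molecules. I start there. The calculation gives a barrier of 16.6 kcal/mol above the separated molecules, in electronic energy at B3LYP-D3(BJ)/def2-SVP in the gas phase. For the step as a whole I write down a -28.5 kcal/mol reaction energy between the separate, relaxed molecules of the two sides, in electronic energy at B3LYP-D3(BJ)/def2-SVP in the gas phase.

Now I keep the structures and swap the level, one name at a time. What does B3LYP/6-31G(d) give? I get a barrier of 32.7 kcal/mol above the separated molecules, in electronic energy at B3LYP/6-31G(d)//B3LYP-D3(BJ)/def2-SVP in the gas phase. Across the whole step I have a -11.7 kcal/mol reaction energy between the separate, relaxed molecules of the two sides, in electronic energy at B3LYP/6-31G(d)//B3LYP-D3(BJ)/def2-SVP in the gas phase. I note the shift: in electronic energy in the gas phase, the change from B3LYP-D3(BJ)/def2-SVP to B3LYP/6-31G(d)//B3LYP-D3(BJ)/def2-SVP raises the barrier, counted from the separated molecules, by 16.1 kcal/mol.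

On to another functional. What comes from PBE0-D3(BJ)/def2-SVP? Here I find a barrier of 15.1 kcal/mol above the separated molecules, in electronic energy at PBE0-D3(BJ)/def2-SVP//B3LYP-D3(BJ)/def2-SVP in the gas phase. The two sides are separated by a -36.4 kcal/mol reaction energy between the separate, relaxed molecules of the two sides, in electronic energy at PBE0-D3(BJ)/def2-SVP//B3LYP-D3(BJ)/def2-SVP in the gas phase. Again the shift goes in my notes: in electronic energy in the gas phase, the change from B3LYP-D3(BJ)/def2-SVP to PBE0-D3(BJ)/def2-SVP//B3LYP-D3(BJ)/def2-SVP lowers the barrier, counted from the separated molecules, by 1.5 kcal/mol.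

Then I hold that functional and change the basis set. What does PBE0-D3(BJ)/def2-TZVP give? The saddle point now stands at a barrier of 19.8 kcal/mol above the separated molecules, in electronic energy at PBE0-D3(BJ)/def2-TZVP//B3LYP-D3(BJ)/def2-SVP in the gas phase. For the two ends I take a -28.0 kcal/mol reaction energy between the separate, relaxed molecules of the two sides, in electronic energy at PBE0-D3(BJ)/def2-TZVP//B3LYP-D3(BJ)/def2-SVP in the gas phase. In electronic energy in the gas phase, the change from B3LYP-D3(BJ)/def2-SVP to PBE0-D3(BJ)/def2-TZVP//B3LYP-D3(BJ)/def2-SVP raises the barrier, counted from the separated molecules, by 3.2 kcal/mol.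

One name remains, ωB97M-V/def2-TZVP. What is the barrier there? The computed value is a barrier of 24.1 kcal/mol above the separated molecules, in electronic energy at ωB97M-V/def2-TZVP//B3LYP-D3(BJ)/def2-SVP in the gas phase. The step as a whole comes to a -26.8 kcal/mol reaction energy between the separate, relaxed molecules of the two sides, in electronic energy at ωB97M-V/def2-TZVP//B3LYP-D3(BJ)/def2-SVP in the gas phase. I close my notes with the shift: in electronic energy in the gas phase, the change from B3LYP-D3(BJ)/def2-SVP to ωB97M-V/def2-TZVP//B3LYP-D3(BJ)/def2-SVP raises the barrier, counted from the separated molecules, by 7.5 kcal/mol.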